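The forecaster thought first of a cycloreversion in which two small rings open in the same step. As drawn, the reactant `C1O[C@@H:8]2[CH2:1][CH2:6][C@H:3]12` has two fused four-membered rings, one holding the ether oxygen and one made of carbon alone, and the two rings share the C8-C3 bond. The product `C(O[CH:8]=[CH2:1])[CH:3]=[CH2:6]` has no ring. On the way C8-C3 breaks and C6-C1 breaks, while C6-C3 rises to a double bond and C1-C8 rises to a double bond, the latter standing next to the ether oxygen.

The forecaster reasoned that a four-centre opening of this kind could not reorganise its electrons smoothly, and it reasoned that the saddle point should therefore carry radical character and be uneven in its two breaking bonds. The forecaster expected the shared bond to be the weaker one, because cleavage there should leave radical character on C8 beside the oxygen lone pair and on a secondary carbon, C3. The bond between the two methylene carbons was expected to be stretched by a smaller amount at the top of the barrier. The forecaster argued that the release of energy should pull the saddle point toward the reactant, while the unfavourable electron count should push it toward a midpoint, so that the outcome would be a central transition state. For the barrier the forecaster assumed that the height would be like that of opening other fused cyclobutanes.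

The geometry comes before the energy. The optimised reactant has C6-C1 at 1.56 Å at the reactant end of the path and C8-C3 at 1.55 Å. At the saddle point, where the reacting atoms form a ring of four atoms, the calculation finds C6-C1 at 1.94 Å at the transition state. On this length, the forecast of 2.00 Å for C6-C1 came out 0.06 Å too long, which counts as a hit. The ring-fusion bond appears in the same structure as C8-C3 at 2.02 Å. The forecast of 2.35 Å for C8-C3 came out 0.33 Å too long.

How far the electrons have moved is a question for the bond orders, and here by bond order is meant the Wiberg bond order in the IAO basis, by charge the IAO charge, at B3LYP-D3(BJ)/def2-SVP. The breaking bonds show a bond order of 0.49 for C6-C1 at the transition state and a bond order of 0.32 for C8-C3, and the two bonds that become double show a bond order of 1.07 for C6-C3 and a bond order of 1.13 for C1-C8. Expressed as progress, on average the two breaking bonds stand at 59% of their change in bond order. The computed structure also has a synchronicity of 0.86 at the transition state, and the path has a single stage. As to where the saddle point lies along the path, the blind forecast that the transition state would be central holds: the transition state is central.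

What remains is the height of the climb. For the energies, the level is ωB97M-V/def2-TZVP//B3LYP-D3(BJ)/def2-SVP in the gas phase and the energies are given in electronic energy, unless something else is named; a barrier is counted from the minimum at the reactant end of the path. The two ends of the path are separated by a -4.0 kcal/mol reaction energy in electronic energy between the minima at the two ends of the path at ωB97M-V/def2-TZVP//B3LYP-D3(BJ)/def2-SVP in the gas phase. Two other treatments of the same geometries give a barrier of 77.6 kcal/mol in electronic energy above the minimum at the reactant end of the path at B3LYP-D3(BJ)/def2-SVP in the gas phase and a barrier of 77.0 kcal/mol in electronic energy above the minimum at the reactant end of the path at M06-2X/def2-TZVP//B3LYP-D3(BJ)/def2-SVP in the gas phase. The reference treatment yields a barrier of 79.5 kcal/mol in electronic energy above the minimum at the reactant end of the path at ωB97M-V/def2-TZVP//B3LYP-D3(BJ)/def2-SVP in the gas phase. Against that figure, the blind forecast of 37.0 kcal/mol for the barrier in electronic energy above the minimum at the reactant end of the path at ωB97M-V/def2-TZVP//B3LYP-D3(BJ)/def2-SVP in the gas phase came out 42.5 kcal/mol too low.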